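Question: what does "the barrier" mean for the ring closure between `CC[C:7](=[N+:6]=[N-:1])C(=O)OC` and `C[C:3]#[C:5]Br`, and how does the number depend on how it is quoted?

Start with the groups on the reacting atoms. C7 carries an ethyl group and a methyl ester group and is joined to N6, which is joined to the terminal N1. In the alkyne, C3 bears a methyl group and C5 bears bromine. The C7-C3 bond forms and the N1-C5 bond forms, so a five-membered ring closes, giving `CC[C@]1(C(=O)OC)N=NC(Br)=C1C`. At the saddle point the reacting atoms form a ring of five atoms, with the ester carbonyl group s-trans to the C7-N6 double bond.

The forecaster reasoned that the ester on C7 should draw electron density from the diazo carbon and make the dipole react less readily. It reasoned that the ethyl group would give back only a small part of this. The forecaster judged the alkyne to be neither strongly activated nor unusual in any other way, and a barrier of ordinary height for such a pairing was expected. For the reaction energy, the forecaster argued that trading two pi bonds for two sigma bonds and consuming the energy-rich diazo unit should release much energy. It thought that the nature of the product ring and its new quaternary carbon would temper the release.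

A convention is needed for the energies: what follows is electronic energy at ωB97M-V/def2-TZVP on geometries from B3LYP-D3(BJ)/def2-SVP in the gas phase wherever nothing else is named, with each barrier counted from the separated molecules. The calculation finds a barrier of 18.3 kcal/mol in electronic energy above the separated molecules at ωB97M-V/def2-TZVP//B3LYP-D3(BJ)/def2-SVP in the gas phase. On this height, the blind forecast of 23.0 kcal/mol for the barrier in electronic energy above the separated molecules at ωB97M-V/def2-TZVP//B3LYP-D3(BJ)/def2-SVP in the gas phase was 4.7 kcal/mol too high. The blind forecast of -31.0 kcal/mol for the reaction energy in electronic energy between the separate, relaxed molecules of the two sides at ωB97M-V/def2-TZVP//B3LYP-D3(BJ)/def2-SVP in the gas phase was 22.6 kcal/mol too high.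

Now the kind of energy. With vibrations at their ground level included, going from electronic energy to electronic energy with zero-point energy at B3LYP-D3(BJ)/def2-SVP in the gas phase moves the barrier, counted from the separated molecules, by 0.8 kcal/mol, which counts as about the same. The enthalpy of activation is the difference in enthalpy between the saddle point and the starting molecules, thermal terms included. The computed result is a barrier of 18.7 kcal/mol in enthalpy above the separated molecules at ωB97M-V/def2-TZVP//B3LYP-D3(BJ)/def2-SVP in the gas phase. The harmonic free energy comes out as a barrier of 31.0 kcal/mol in free energy (harmonic, 1 atm) above the separated molecules at ωB97M-V/def2-TZVP//B3LYP-D3(BJ)/def2-SVP in the gas phase. Treating the low modes differently yields a barrier of 31.7 kcal/mol in free energy (low modes after Grimme, 1 atm) above the separated molecules at ωB97M-V/def2-TZVP//B3LYP-D3(BJ)/def2-SVP in the gas phase. Changing the standard state as well leaves a barrier of 29.8 kcal/mol in free energy (low modes after Grimme, 1 M) above the separated molecules at ωB97M-V/def2-TZVP//B3LYP-D3(BJ)/def2-SVP in the gas phase.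

Next the level of theory: on the geometries optimised at B3LYP-D3(BJ)/def2-SVP, the saddle point's and those of the minima on both sides, the barrier in electronic energy above the separated molecules in the gas phase comes to 14.4 kcal/mol at B3LYP-D3(BJ)/def2-SVP, 20.8 kcal/mol at M06-2X/def2-TZVP, 21.3 kcal/mol at ωB97X-D/def2-TZVP and 18.3 kcal/mol at ωB97M-V/def2-TZVP. Against the level of the geometry, set against B3LYP-D3(BJ)/def2-SVP, M06-2X/def2-TZVP//B3LYP-D3(BJ)/def2-SVP raises the barrier, counted from the separated molecules, by 6.4 kcal/mol, both in electronic energy in the gas phase. Likewise, set against B3LYP-D3(BJ)/def2-SVP, ωB97X-D/def2-TZVP//B3LYP-D3(BJ)/def2-SVP raises the barrier, counted from the separated molecules, by 6.9 kcal/mol, both in electronic energy in the gas phase.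

The medium comes at the end. For acetonitrile, going from the gas phase to a conductor-like polarizable continuum model of acetonitrile at B3LYP-D3(BJ)/def2-SVP, in electronic energy, raises the barrier, counted from the separated molecules, by 1.2 kcal/mol, while going from the gas phase to the SMD (solvation model based on density) continuum model of acetonitrile at B3LYP-D3(BJ)/def2-SVP, in electronic energy, moves the barrier, counted from the separated molecules, by 0.5 kcal/mol, which counts as about the same. For toluene, going from the gas phase to the SMD (solvation model based on density) continuum model of toluene at B3LYP-D3(BJ)/def2-SVP, in electronic energy, moves the barrier, counted from the separated molecules, by 0.5 kcal/mol, which counts as about the same.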